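Student: Which bonds have to be made and broken in `COc1ccc([C:2](=[O:8])[SiH:7](C)C)cc1>>COc1ccc([C:2][O:8][SiH:7](C)C)cc1`?

Tutor: Si7-O8 has to be made and Si7-C2 has to be broken. The step drawn here, read from left to right, is a 1,2-shift of silicon from carbon to oxygen in an acylsilane. Take the left-hand molecule atom by atom. C2 is a carbonyl carbon: it carries a double bond to O8, a single bond to Si7 and a single bond to a carbon of a benzene ring. The ring carbon opposite that one carries a methoxy group. Si7 is bonded to C2, to one hydrogen and to two methyl groups. Now the right-hand molecule. O8 stands between C2 and Si7. C2-O8 drops to a single bond. C2 has two neighbours here, O8 and the ring carbon, and it is drawn with no hydrogen and no third substituent. That makes the product a carbene, with a silyloxy group on the carbene carbon.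

Every structure stays as optimised in the gas phase; a solvent model changes the energy alone; barriers are told in electronic energy, at B3LYP-D3(BJ)/def2-SVP; a barrier is counted from the reactant at its lowest located minimum. In the gas phase this step's barrier is 35.0 kcal/mol; in a conductor-like polarizable continuum model of toluene it is 35.4 kcal/mol; that makes a shift of +0.4 kcal/mol. Looking at all 105 counted steps of this class, a median shift of +0.5 kcal/mol is found, and a span of +0.1 kcal/mol to +0.9 kcal/mol for eight of ten; this step, itself counted, lies within that span. Where a further step of this class comes in, add 0.5 kcal/mol to its barrier in the gas phase to estimate the one in the conductor-like model of toluene, plus or minus 0.4 kcal/mol (so far does the span reach from its median); such a margin leaves the continuum model's own error aside; the margin of this class is larger than half of its median shift (0.4 kcal/mol against 0.5 kcal/mol): in eight of ten counted steps the barrier shifts the same way, by +0.1 kcal/mol at one end and +0.9 kcal/mol at the other. Worked through for this step, 35.0 kcal/mol plus 0.5 kcal/mol equals 35.5 kcal/mol, and the calculation in the conductor-like model of toluene has 35.4 kcal/mol, a distance of 0.1 kcal/mol, inside the margin; the barrier in the gas phase, left as it is, lies 0.4 kcal/mol from the value computed in the conductor-like model of toluene. With the geometries unchanged, a better level, ωB97M-V/def2-TZVP, gives this step a gas-phase barrier of 27.8 kcal/mol.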